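Student: Which bonds have to change in `[CH3:4][OH:7].C[C@@H](Cl)[CH:8]=[O:5]>>[CH2:4]=[O:7].C[C@@H](Cl)[CH2:8][OH:5]`, and what does each reacting atom carry on either side?

Tutor: Two bonds have to be made, H4-C8 and H7-O5, and two have to be broken, H4-C4 and O7-H7. The step drawn here, read from left to right, is an uncatalysed transfer of two hydrogens from an alcohol to a carbonyl group.

Take the molecules in turn. On the left stands methanol, `[CH3:4][OH:7]`. Its carbon, C4, carries three hydrogens, H4 among them, and is joined to O7, which carries H7. The second molecule, `C[C@@H](Cl)[CH:8]=[O:5]`, is an aldehyde. Its carbonyl carbon, C8, carries one hydrogen, is double-bonded to O5 and is joined to a neighbouring carbon. That neighbour is a stereocentre bearing a chlorine, a methyl group and a hydrogen. No bond at the stereocentre changes, and it is drawn with the same configuration on both sides. All four species are drawn neutral.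

Now follow the two named hydrogens. H4 is the hydrogen on carbon: H4-C4 breaks and the new bond H4-C8 forms, so this hydrogen passes from carbon to carbon. H7 is the hydrogen on oxygen: O7-H7 breaks and the new bond H7-O5 forms, so this one passes from oxygen to oxygen. In the same step, C4-O7 rises to a double bond and C8-O5 drops to a single bond.

On the right stand formaldehyde, `[CH2:4]=[O:7]`, in which C4 is left with two hydrogens and O7 with none, and the alcohol `C[C@@H](Cl)[CH2:8][OH:5]`, in which C8 now bears the former H4 beside its own hydrogen and O5 bears the former H7.

Counted from the separated molecules: electronic energies, gas phase, geometries from B3LYP-D3(BJ)/def2-SVP throughout. The barrier of this step: 23.9 kcal/mol at B3LYP/def2-SVP; 19.9 kcal/mol at B3LYP-D3(BJ)/def2-SVP; the move, -4.0 kcal/mol. Among the 123 steps of its class computed alike the median move is -4.9 kcal/mol; between -6.3 kcal/mol and -3.9 kcal/mol lie eight of ten: this step lies inside that span. What to allow for on a next step of this class computed alike: 1.4 kcal/mol around the barrier at B3LYP/def2-SVP with the class's median added, as in eight of ten or more of these steps. This step's own sum, 19.0 kcal/mol, misses its barrier at B3LYP-D3(BJ)/def2-SVP by 0.9 kcal/mol: within the allowance; taken as it is, the barrier at B3LYP/def2-SVP misses that at B3LYP-D3(BJ)/def2-SVP by 4.0 kcal/mol; this step is itself among the 123 steps counted. This step's barrier is better taken from ωB97M-V/def2-TZVP, which on the same geometries gives 28.5 kcal/mol.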